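In `[CH2:5]=[S+:4][O-:1].CO/[CH:7]=[CH:9]/C=O>>CO[C@@H:7]1[O:1][S:4][CH2:5][C@H:9]1C=O`, the alkene carbons carry different groups: C7 bears a methoxy group and C9 a formyl group, and each also bears one hydrogen. As drawn, from left to right, this step is a 1,3-dipolar cycloaddition of a sulfine (a thiocarbonyl oxide) to an alkene. In the sulfine `[CH2:5]=[S+:4][O-:1]`, the methylene carbon C5 is doubly bonded to S4, which has a formal positive charge, and S4 is singly bonded to O1, which has a formal negative charge. The alkene `CO/[CH:7]=[CH:9]/C=O` contributes C7 and C9, joined by a double bond. The product `CO[C@@H:7]1[O:1][S:4][CH2:5][C@H:9]1C=O` is a neutral molecule with a saturated five-membered ring made up of O1, S4, C5, C9 and C7. On the product side, C5-C9 is a new bond between the methylene carbon and the formyl-bearing carbon, and O1-C7 is a new bond between the oxygen and the methoxy-bearing carbon. C5-S4 drops to a single bond, and C9-C7 drops to a single bond. The formal charges on S4 and O1 are gone, and C7 and C9 are stereocentres in the product as drawn. The comparison is of electronic energies in the gas phase; the geometries come from B3LYP-D3(BJ)/def2-SVP and stay the same at both levels; each reaction energy is taken between the separate, relaxed molecules of the two sides. This step's reaction energy reads -42.1 kcal/mol at B3LYP-D3(BJ)/def2-SVP and -23.2 kcal/mol at B3LYP-D3(BJ)/def2-TZVP; that is a shift of +18.9 kcal/mol. Among the 512 steps counted for this class, the median shift is +18.3 kcal/mol, with eight of ten between +17.3 kcal/mol and +19.8 kcal/mol; among those counted, this step lies inside that span. For a further step in this class, add 18.3 kcal/mol to its reaction energy at B3LYP-D3(BJ)/def2-SVP to estimate the one at B3LYP-D3(BJ)/def2-TZVP; 1.5 kcal/mol is the margin, that span's farthest reach from its median; what the margin covers is the shift's spread among the counted steps, not the error of either level. On this step: -42.1 kcal/mol plus 18.3 kcal/mol gives -23.8 kcal/mol, against -23.2 kcal/mol at B3LYP-D3(BJ)/def2-TZVP; the two values lie 0.6 kcal/mol apart, inside the margin. B3LYP-D3(BJ)/def2-TZVP puts this step's reaction energy too high: on the same geometries ωB97M-V/def2-TZVP gives -33.9 kcal/mol.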